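Notes to self on this rearrangement, starting from the drawing of `C[C:1](N[C:5](=O)[NH2:6])=[CH2:8]`. C1 is an alkene carbon that carries a methyl group, the terminal methylene C8 and a nitrogen bearing one hydrogen. That nitrogen leads on to the carbonyl carbon C5, and C5 holds the carbonyl oxygen and the amino nitrogen N6. So the amino group and the methylene end sit at opposite ends of a short chain, with C1 and C5 both joined to the same nitrogen.

Now the product, `C[C:1]1([CH2:8][NH2:6])N[C:5]1=O`. The C5-C1 bond forms, and a three-membered ring closes from these two carbons and the nitrogen between them. The C5-N6 bond breaks and the N6-C8 bond forms, so the amino group ends up on the methylene carbon. C1-C8 drops to a single bond. At the saddle point the reacting atoms C1, C5, N6 and C8 form a ring of four atoms.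

All geometries, the saddle point and the minima on both sides, come from a single optimisation level, and every further level is a single point on them. Convention for what comes next: the level is B3LYP-D3(BJ)/def2-SVP in the gas phase and the energies are given in electronic energy, unless something else is named; a barrier is counted from the minimum at the reactant end of the path.

Questions to keep open. How high is the climb for this step at the geometry's own level? What do the other levels give for it? How large are the reaction energies? By how much does each change of level shift the barrier?

Barriers come next in these notes: on the geometries optimised at B3LYP-D3(BJ)/def2-SVP, the saddle point's and those of the minima on both sides, the barrier in electronic energy above the minimum at the reactant end of the path in the gas phase comes to 90.5 kcal/mol at B3LYP-D3(BJ)/def2-SVP, 90.7 kcal/mol at B3LYP/def2-SVP, 89.7 kcal/mol at M06-2X/def2-TZVP and 88.8 kcal/mol at ωB97M-V/def2-TZVP.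

Reaction energies next, taking the levels in the same sequence. The geometry's own level yields a reaction energy of 46.9 kcal/mol in electronic energy between the minima at the two ends of the path at B3LYP-D3(BJ)/def2-SVP in the gas phase. The single point with the same basis set has a reaction energy of 46.7 kcal/mol in electronic energy between the minima at the two ends of the path at B3LYP/def2-SVP//B3LYP-D3(BJ)/def2-SVP in the gas phase. Next comes a reaction energy of 43.4 kcal/mol in electronic energy between the minima at the two ends of the path at M06-2X/def2-TZVP//B3LYP-D3(BJ)/def2-SVP in the gas phase. The remaining level returns a reaction energy of 43.4 kcal/mol in electronic energy between the minima at the two ends of the path at ωB97M-V/def2-TZVP//B3LYP-D3(BJ)/def2-SVP in the gas phase.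

Finally the shifts of the barrier against the geometry's own level. In electronic energy in the gas phase, the change from B3LYP-D3(BJ)/def2-SVP to B3LYP/def2-SVP//B3LYP-D3(BJ)/def2-SVP moves the barrier, counted from the minimum at the reactant end of the path, by 0.1 kcal/mol, which counts as about the same. In electronic energy in the gas phase, the change from B3LYP-D3(BJ)/def2-SVP to M06-2X/def2-TZVP//B3LYP-D3(BJ)/def2-SVP moves the barrier, counted from the minimum at the reactant end of the path, by 0.8 kcal/mol, which counts as about the same. In electronic energy in the gas phase, the change from B3LYP-D3(BJ)/def2-SVP to ωB97M-V/def2-TZVP//B3LYP-D3(BJ)/def2-SVP lowers the barrier, counted from the minimum at the reactant end of the path, by 1.7 kcal/mol.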